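Start with what you can read off the drawing. Here is the nitrone, `COC(=O)C[N+:2](=[CH2:8])[O-:3]`. What sits on its two reacting ends? C8 carries two hydrogens, O3 carries no group at all, and the methylene bearing the ester group stands on N2, between them. Now the alkyne, `COC(=O)OC[C:1]#[CH:6]`: C6 carries one hydrogen, and C1 carries the methylene that leads to the carbonate group.

How can these two molecules meet? C8 and O3 must each find one alkyne carbon, and there are two ways to pair them. One way is `COC(=O)C[N+:2](=[CH2:8])[O-:3].COC(=O)OC[C:1]#[CH:6]>>COC(=O)C[N:2]1[CH2:8][CH:6]=[C:1](COC(=O)OC)[O:3]1`, where C8-C6 and O3-C1 form; call it the substituted carbon at oxygen path. It ends in `COC(=O)CN1CC=C(COC(=O)OC)O1`. The other way is `COC(=O)C[N+:2](=[CH2:8])[O-:3].COC(=O)OC[C:1]#[CH:6]>>COC(=O)C[N:2]1[CH2:8][C:1](COC(=O)OC)=[CH:6][O:3]1`, where C8-C1 and O3-C6 form; call it the substituted carbon at carbon path. It ends in `COC(=O)C[N:2]1[CH2:8][C:1](COC(=O)OC)=[CH:6][O:3]1`. On each path two bonds form, C8-N2 drops to a single bond, C1-C6 drops from a triple to a double bond, and a five-membered ring closes with N2 bonded to O3. You can see that the ring atoms are the same five in both products. What differs is where the carbonate-bearing methylene lands: on the ring carbon bonded to O3, or on the ring carbon bonded to C8.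

Which pairing would you bet on from the structures alone? The forecaster judged that the triple bond was essentially unactivated. It reasoned that the larger orbital coefficient on C6 would pair with C8. It thought that the group on C1 would find more room beside the small O3 than against C8 and the group on N2. The forecaster thought that a slight inductive pull from that group should leave C6 somewhat more nucleophilic toward C8. The forecaster expected that the substituted carbon at oxygen path would have the lower barrier, and it guessed a size for the gap.

Unless something else is named, an energy here is an electronic energy at ωB97M-V/def2-TZVP on geometries from B3LYP-D3(BJ)/def2-SVP in the gas phase and a barrier is counted from the separated molecules. On the two barriers, the blind forecast that the substituted carbon at oxygen path would have the lower barrier holds: the barrier in electronic energy above the separated molecules at ωB97M-V/def2-TZVP//B3LYP-D3(BJ)/def2-SVP in the gas phase on the substituted carbon at oxygen path, 5.4 kcal/mol, is lower than that on the substituted carbon at carbon path, 9.4 kcal/mol. The blind forecast of 2.0 kcal/mol for the gap by which the substituted carbon at oxygen path would lie below the other, both barriers taken in electronic energy above the separated molecules at ωB97M-V/def2-TZVP//B3LYP-D3(BJ)/def2-SVP in the gas phase, came out 2.0 kcal/mol too small, which counts as a hit.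

Put the two paths side by side: in the calculation, the barrier in electronic energy above the separated molecules at ωB97M-V/def2-TZVP//B3LYP-D3(BJ)/def2-SVP in the gas phase of the substituted carbon at oxygen path lies 4.0 kcal/mol below that of the substituted carbon at carbon path. Which way does that leave the fork? The substituted carbon at oxygen path is favoured over the substituted carbon at carbon path, of the paths computed.

What do the two transition states look like? The charges are IAO charges and the bond orders are of Wiberg's kind, in the IAO basis, at B3LYP-D3(BJ)/def2-SVP. How far along the path do they stand? The transition state is early in both paths. And how evenly do the two new bonds grow on each path? The synchronicity at the transition state of the substituted carbon at oxygen path, 0.83, is smaller than that at the transition state of the substituted carbon at carbon path, 0.94. For the forming bonds, C8-C1 and O3-C6 are about equally far along at the transition state of the substituted carbon at carbon path.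

What do the two paths share? The two paths are about the same in the mean share of their change in bond order that the two forming bonds have made, the charge on C8 and the charge on O3, all at the transition state. Where do they part, then? Look at the two alkyne carbons. The calculation shows C6 with a charge of -0.25 e at the transition state of the substituted carbon at oxygen path and C1 with a charge of 0.01 e. Its rival shows C1 with a charge of -0.12 e at the transition state of the substituted carbon at carbon path and C6 with a charge of -0.15 e.

What about the two ring products you drew at the outset? The reaction energy in electronic energy between the separate, relaxed molecules of the two sides at ωB97M-V/def2-TZVP//B3LYP-D3(BJ)/def2-SVP in the gas phase on the substituted carbon at carbon path, -55.0 kcal/mol, is higher than that on the substituted carbon at oxygen path, -57.5 kcal/mol.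

And how far does the gap hang on the level? The barrier in electronic energy above the separated molecules at B3LYP-D3(BJ)/def2-SVP in the gas phase on the substituted carbon at oxygen path, -0.9 kcal/mol, is lower than that on the substituted carbon at carbon path, 3.7 kcal/mol.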